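Student: Which bonds change when this diazo compound meets this nitrile, and what does the calculation tell me about the step?

Tutor: Start with what sits at the atoms that react. In the diazo compound `C[CH:6]=[N+:8]=[N-:3]`, C6 bears a methyl group and one hydrogen and is double-bonded to N8, and N8 is double-bonded to the terminal nitrogen N3. As drawn, N8 carries a formal plus charge and N3 a formal minus charge. In the nitrile `O=S(=O)(c1ccc(Cl)cc1)[C:4]#[N:1]`, C4 is triple-bonded to N1 and has the sulfonyl group as its other neighbour; the sulfur of that group bears two oxygens and a benzene ring with a chlorine opposite the sulfur. The product side is `C[C@@H:6]1[N:8]=[N:3][N:1]=[C:4]1S(=O)(=O)c1ccc(Cl)cc1`. As drawn, from left to right, this step is a 1,3-dipolar cycloaddition of a diazo compound to a nitrile.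

Two bonds form, and both join the two molecules. C6-C4 is a new carbon-carbon bond, and N3-N1 is a new nitrogen-nitrogen bond. The product holds a ring of five atoms: two carbons and three nitrogens. No pair of atoms bonded on the left side stands unbonded on the right. C6-N8 drops to a single bond. C4-N1, a triple bond in the nitrile, stands as a double bond in the product. C6 has four different neighbours in the product: the methyl group, its hydrogen, N8 and C4, and the product is drawn with one configuration at this centre. C4 has three neighbours there: the sulfonyl group, C6 and N1. The product is drawn with no formal charges.

One set of geometries, optimised at B3LYP-D3(BJ)/def2-SVP, serves both levels; a reaction energy is the difference between the separate, relaxed molecules of the two sides; the comparison is of electronic energies in the gas phase. For this step the calculation gives a reaction energy of -25.9 kcal/mol at B3LYP-D3(BJ)/def2-SVP and of -20.7 kcal/mol at B3LYP-D3(BJ)/def2-TZVP; the shift is +5.2 kcal/mol. Among the 63 steps counted for this class, the shift has its median at +4.6 kcal/mol; +3.6 kcal/mol to +6.5 kcal/mol holds eight of ten; this step, one of those counted, lies inside that span. As to a further step of the class, the reaction energy at B3LYP-D3(BJ)/def2-TZVP is estimated as the one at B3LYP-D3(BJ)/def2-SVP plus 4.6 kcal/mol; 1.9 kcal/mol is the margin, as far as that span reaches from the median; such a margin covers the move from one level to the other and says nothing of the error left at the second. On this step: -25.9 kcal/mol plus 4.6 kcal/mol gives -21.3 kcal/mol; the value computed at B3LYP-D3(BJ)/def2-TZVP is -20.7 kcal/mol; the two values lie 0.6 kcal/mol apart, inside the margin.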